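How high is the barrier here, and where does the ring go? Start with the drawing: `c1[c:3]([C@@H:4]2[N:8]([CH3:7])[CH2:6][CH2:5][N:1]([CH2:2]2)c2c([N+](=O)[O-])cc3c(c2)n(cc(c3=O)C(=O)O)C(C)(C)C)cccc1`. The core is a quinolone with a tert-butyl group on its ring nitrogen, a carboxylic acid beside the ketone, and a nitro group on the benzo ring. Next to the nitro group sits N1, and that atom belongs to a piperazine. Behind the coordinates and energies stands OrbMol v2 (a neural network potential). The path C6-C5-N1-C2-C4-N8 runs around the whole ring, and this is the part that moves. C2 and C5 are the methylene carbons flanking N1, and C6 sits beside N8. C4 is a stereocentre carrying a phenyl ring through C3, and N8 carries the methyl carbon C7. The quinolone hangs on N1 as a passenger. The step is a piperazine ring passing out of its chair. The drawing gives the connections and the configuration at C4, yet it leaves the shape of the ring open. Where do the phenyl and the methyl stand at the start? In the chair, C3 on C4 is equatorial and C7 on N8 is equatorial. What does the ring become? The two minima are a chair and a boat-like form. How deep is the pucker along the way? The ring's puckering amplitude reads 0.54 Å at the saddle point, against 0.56 Å in the chair and 0.72 Å in the boat-like form. Does N1 go flat as its aryl group swings? The sum of the three bond angles at N1 goes from about 350° in the chair to 357° in the transition state and to about 355° in the boat-like form. The potential approximates ωB97M-V with def2-TZVPD. On to the energies. Values are gas-phase electronic energy, counted from the starting minimum. The ring climbs over an 11.1 kcal/mol barrier. The barrier is that of a single starting conformer. Counted from the start, the final form is 6.1 kcal/mol higher. The boat-like form then faces a barrier of 5.0 kcal/mol for the way back. Other ways out of this chair, and the other chair, were not computed.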